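`C/[N:5]=[N+:7](\C)[N-:8]C(=O)C(F)F.FC(F)(F)[C:3]#[CH:9]`

Let us begin with the ring in which the bonds change: five reacting atoms at the saddle point, with N5, N7 and N8 from one molecule and C3 and C9 from the other. We write the whole step on the board: `C/[N:5]=[N+:7](\C)[N-:8]C(=O)C(F)F.FC(F)(F)[C:3]#[CH:9]>>C[N:5]1[N:7](C)[N:8](C(=O)C(F)F)[CH:9]=[C:3]1C(F)(F)F`

The step drawn here, read from left to right, is a 1,3-dipolar cycloaddition of an azimine to an alkyne.

Now we read the left side slowly. The nitrogen chain runs N5, N7, N8. N5 and N7 each carry a methyl group, and N8 carries the difluoroacetyl group. N7 has the formal positive charge and N8 the formal negative one. In the other molecule, C3 carries the trifluoromethyl group, C9 carries the hydrogen, and a triple bond joins them. Two bonds form, N5-C3 and N8-C9. N5-N7 drops to a single bond. On the right side, C3-C9 is drawn double and the formal charges are gone.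

The saddle point and the minima on both sides are optimised at B3LYP-D3(BJ)/def2-SVP. On those structures, M06-2X/def2-TZVP and PBE0-D3(BJ)/def2-TZVP are single points. What is open, then? How high is the barrier at each of the three levels? What does each level give for the reaction energy? And what happens to the barrier when the count starts at the complex of the two partners?

The level is B3LYP-D3(BJ)/def2-SVP in the gas phase and the energies are given in electronic energy, unless something else is named; a barrier is counted from the separated molecules.

We take the shifts before the barriers, one level after the other. In electronic energy in the gas phase, the change from B3LYP-D3(BJ)/def2-SVP to M06-2X/def2-TZVP//B3LYP-D3(BJ)/def2-SVP raises the barrier, counted from the separated molecules, by 8.0 kcal/mol. Next on the board, in electronic energy in the gas phase, the change from B3LYP-D3(BJ)/def2-SVP to PBE0-D3(BJ)/def2-TZVP//B3LYP-D3(BJ)/def2-SVP raises the barrier, counted from the separated molecules, by 5.4 kcal/mol.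

Now we write down the barriers themselves: keeping the structures of the saddle point and of the minima on both sides as B3LYP-D3(BJ)/def2-SVP gave them, the barrier in electronic energy above the separated molecules in the gas phase is 0.7 kcal/mol at B3LYP-D3(BJ)/def2-SVP, 8.7 kcal/mol at M06-2X/def2-TZVP and 6.1 kcal/mol at PBE0-D3(BJ)/def2-TZVP.

Turning to the two ends of the step, we start with a -70.6 kcal/mol reaction energy in electronic energy between the separate, relaxed molecules of the two sides at B3LYP-D3(BJ)/def2-SVP in the gas phase. Beside it goes a -64.7 kcal/mol reaction energy in electronic energy between the separate, relaxed molecules of the two sides at M06-2X/def2-TZVP//B3LYP-D3(BJ)/def2-SVP in the gas phase. The third entry in the column is a -68.5 kcal/mol reaction energy in electronic energy between the separate, relaxed molecules of the two sides at PBE0-D3(BJ)/def2-TZVP//B3LYP-D3(BJ)/def2-SVP in the gas phase.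

One question remains on the board, the one about the complex of the two partners. Starting the count there, we have a barrier in electronic energy above the complex of the two partners at B3LYP-D3(BJ)/def2-SVP in the gas phase that comes to 12.4 kcal/mol. Counted from the complex of the two partners the barrier in electronic energy at B3LYP-D3(BJ)/def2-SVP in the gas phase is 11.7 kcal/mol higher than counted from the separated molecules. The depth of the complex is no sharp number here: in a double-zeta basis close partners borrow each other's basis functions, and that lowers both the complex and the transition state by a few kcal/mol against the separated molecules.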